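`[H]/N=[CH:1]\[C@H:9](C)C/[C:2](N)=[N:5]/N`

C9-C2, C1-N5, C9-C1 and C2-N5 are the bonds at stake in `[H]/N=[CH:1]\[C@H:9](C)C/[C:2](N)=[N:5]/N>>[H]/N=[CH:1]\[N:5](N)[C@:2]1(N)C[C@H:9]1C`: which are made, and which broken?

Sorted by what happens to the bonds, this step stands with steps that start from one molecule, from a public data set, recomputed alike, in which likewise a carbon-carbon bond forms, a carbon-nitrogen bond forms, a carbon-carbon bond breaks and a carbon-nitrogen double bond becomes a single bond. The class takes in which changing bonds share an atom and leaves out all else in a structure; in size the members go up to 10 non-hydrogen atoms.

What does the reactant carry at these atoms? It is one open chain. C1 is an imine carbon with one hydrogen, doubly bonded to a nitrogen that bears hydrogen, and singly bonded to C9. C9 bears a hydrogen, a methyl group and a methylene carbon, and that methylene carbon is joined to C2. C2 bears an amino group and stands in a double bond to N5, which bears an amino group of its own.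

What changes among these four atoms? C9-C1 breaks and C1-N5 forms: the imine carbon C1 passes from C9 to N5. C9-C2 forms, and C2-N5 drops to a single bond. At the saddle point C1, C9, C2 and N5 form a ring of four atoms.

What is new in the product? It has a three-membered carbon ring made of C2, C9 and the methylene carbon. C2 is now a ring carbon bearing the amino group and N5, and N5 is a nitrogen with three single bonds, to C1, to C2 and to its amino group.

The geometries come from B3LYP-D3(BJ)/def2-SVP; the barriers, electronic energies in the gas phase, count from the minimum at the reactant end of the path.

From M06-2X/def2-TZVP to ωB97M-V/def2-TZVP this step's barrier goes from 79.5 kcal/mol to 80.1 kcal/mol: by +0.6 kcal/mol. In its class, 101 steps computed alike, the same change comes to +0.7 kcal/mol in the median and to between -1.2 kcal/mol and +2.2 kcal/mol in eight of ten: this step lies inside that span.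

The class moves by +0.7 kcal/mol in the median, by less than its allowance; on a single step the median may help or not; for a next step of this class computed alike, add the class's median to its barrier at M06-2X/def2-TZVP and allow 1.9 kcal/mol either way for the barrier at ωB97M-V/def2-TZVP: in the class itself that held for eight of ten or more of the steps. This step's own barriers, 79.5 kcal/mol at M06-2X/def2-TZVP and 80.1 kcal/mol at ωB97M-V/def2-TZVP, differ by 0.6 kcal/mol; once the median is added the distance is 0.1 kcal/mol (the sum: 80.2 kcal/mol): within the allowance. This step belongs to the 101 steps counted.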